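I start with what is drawn. The reactant is `C[N:1]([N:7]=[C:4]=O)[CH:2]=O`. N1 carries a methyl group, the formyl carbon C2 and the neighbouring nitrogen N7. N7 is the nitrogen end of an isocyanate group, whose carbon is C4. The product is `C[N:1]1[C:4](=O)[N:7]1[CH:2]=O`. There N1, C4 and N7 make a ring of three atoms, C4 keeps its oxygen, and the formyl group sits on N7.

I list the changes. N1-C4 forms. C2-N7 forms. N1-C2 breaks. So a ring closes and a formyl group moves from one nitrogen to its neighbour. The reacting atoms N1, C2, N7 and C4 form a ring of four atoms at the transition state.

What would one expect from the drawing alone? The forecaster reasoned that the lone pair on N1 would add to C4 as the opening event. It reasoned that N1 would then be left poor in electrons while N7 would take on amide-like negative character, and that this imbalance would push the formyl group across. The forecaster assumed an associative acyl shift, so C2-N7 should change ahead of N1-C2. It pictured ring closure and acyl shift as separate events joined through one saddle, so the path should run in two stages. The saddle was expected to come after the ring closure, hence late. The forecaster argued that the climb should be costly because amide conjugation at N1 would be given up and the ring product should lie above the reactant.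

Now I walk the path. I need conventions for what I quote. On energies, the level is B3LYP-D3(BJ)/def2-SVP in the gas phase and the energies are given in electronic energy, unless something else is named; a barrier is counted from the minimum at the reactant end of the path. On bonding, bond orders are Wiberg bond orders in the IAO basis and charges are IAO charges.

Which of the three bonds moves at the front? I commit to the ring bond: along the path C2-N7 lags behind N1-C4. I put the same question to the breaking bond. Along the path N1-C2 lags behind N1-C4.

Next I look at the top of the path. I want to see how C2 sits between its two nitrogens there, and what N1-C4 looks like. 66% into the stretch of the path in which the bonds change, the electronic energy at B3LYP-D3(BJ)/def2-SVP in the gas phase stands at 63.0 kcal/mol above the minimum at the reactant end of the path; N1-C4 is 1.46 Å long (bond order 0.83), C2-N7 is 1.67 Å long (0.59), N1-C2 is 1.70 Å long (0.53).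

That point is the saddle, and its place on the path is settled. The blind forecast that the transition state would be late holds: judged by how far the bond changes have come, the transition state is late.

Now the formyl transfer itself. As for the sequence at C2, the forecast that C2-N7 would change before N1-C2 along the path does not hold: along the path N1-C2 and C2-N7 change together.

What about the overall shape of the path? The forecast that the path would run in two stages does not hold: along the path the bonds change in one stage.

I move on to the product end. What I want to see there is the three-membered ring with its bonds in place and the distance from C2 back to N1. 99% into the stretch of the path in which the bonds change, the electronic energy at B3LYP-D3(BJ)/def2-SVP in the gas phase stands at 47.7 kcal/mol above the minimum at the reactant end of the path; N1-C4 is 1.37 Å long (bond order 1.03), C2-N7 is 1.44 Å long (0.95), N1-C2 is 2.22 Å long (0.07).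

Last, the height. The path's own top amounts to a 63.0 kcal/mol barrier in electronic energy above the minimum at the reactant end of the path at B3LYP-D3(BJ)/def2-SVP in the gas phase. A second level on the same geometries yields a 56.4 kcal/mol barrier in electronic energy above the minimum at the reactant end of the path at ωB97M-V/def2-TZVP//B3LYP-D3(BJ)/def2-SVP in the gas phase. On the height of the climb, the blind forecast of 48.0 kcal/mol for the barrier in electronic energy above the minimum at the reactant end of the path at B3LYP-D3(BJ)/def2-SVP in the gas phase came out 15.0 kcal/mol too low.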